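`Cl[c:1]1o[cH:7][cH:2][cH:6]1.COC(=O)[C:3](F)=[CH2:5]`

What changes in this cycloaddition when the fluorine on the alkene partner is replaced by bromine?

One atom changes. The fluoro member has fluorine on C3 of `[CH2:5]=[C:3](F)C(=O)OC`, and the bromo member has bromine on C3 of `[CH2:5]=[C:3](Br)C(=O)OC`; the other partner, `Cl[c:1]1[cH:6][cH:2][cH:7]o1`, is common to both. C3 also carries the ester group and is doubly bonded to the methylene carbon C5. On the furan, C1 bears chlorine and C7 bears hydrogen, with the ring oxygen between them. Two bonds form: C1-C5 and C7-C3. C5-C3, C1-C6 and C2-C7 each drop to a single bond, and C6-C2 rises to a double bond. The halogen stands on C3, an atom that gains a bond, next to C5, which gains one as well.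

How high is the barrier in each member, and what happens at the reacting atoms? All energies here share one convention: what follows is electronic energy at ωB97M-V/def2-TZVP on geometries from B3LYP-D3(BJ)/def2-SVP in the gas phase wherever nothing else is named, with each barrier counted from the separated molecules. In the calculation, going from the fluoro member to the bromo member lowers the barrier in electronic energy above the separated molecules at ωB97M-V/def2-TZVP//B3LYP-D3(BJ)/def2-SVP in the gas phase by 1.3 kcal/mol, from 19.7 kcal/mol to 18.4 kcal/mol. Beside that pair stands a second one: the barrier in electronic energy above the separated molecules at B3LYP-D3(BJ)/def2-SVP in the gas phase for the fluoro member, 15.6 kcal/mol, is higher than that for the bromo member, 14.0 kcal/mol.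

Now the transition states, with one convention for their numbers: charges are IAO charges and bond orders are Wiberg bond orders in the IAO basis, at B3LYP-D3(BJ)/def2-SVP. In both members the reacting atoms form a ring of six atoms, exo, with the ester carbonyl group s-cis to the C5-C3 double bond. The transition state is central in both members. Take C7-C3 at the carbon holding the halogen, then C1-C5. How far has each come, and what sits on the atoms at its ends? The two members are about the same in the share of its change in bond order that C1-C5 has made, the share of its change in bond order that C7-C3 has made, the charge on C1 and the charge on C7, all at the transition state. Inside the bromo member, at the transition state of the bromo member, C7-C3 is less advanced than C1-C5.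

C3 holds the halogen itself. The charge on C3 at the transition state of the fluoro member, 0.20 e, is more positive than that at the transition state of the bromo member, -0.16 e. C5 is the end that meets C1. Here the charge on C5 at the transition state of the bromo member, -0.26 e, is more positive than that at the transition state of the fluoro member, -0.30 e.

Where does each step end? For the computed products, the reaction energy in electronic energy between the separate, relaxed molecules of the two sides at ωB97M-V/def2-TZVP//B3LYP-D3(BJ)/def2-SVP in the gas phase for the fluoro member, -17.0 kcal/mol, is higher than that for the bromo member, -18.4 kcal/mol.

Does the charge on C5 go along with the barrier in this pair?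

In this pair the lower barrier in electronic energy above the separated molecules at ωB97M-V/def2-TZVP//B3LYP-D3(BJ)/def2-SVP in the gas phase goes with the less negative charge on C5 at the transition state.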